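The question is how high the barrier of the step `C[C:2]1=[N+:6]([O-:4])CCC1.CO[C:9]#[C:3]C>>CO[C:9]1=[C:3](C)[O:4][N:6]2CCC[C@:2]21C` lies, and in which kind of energy and from which zero that height is counted.

In the first reactant, C2 carries a methyl group and is double-bonded to N6, which bears O4 with its negative charge. C2 and N6 also belong to a five-membered ring. In the second reactant, C9 carries the methoxy group and C3 carries a methyl group. C2-C9 and O4-C3 form, so a new five-membered ring closes through C2, N6, O4, C3 and C9. C2-N6 drops to a single bond and C9-C3 drops to a double bond.

As drawn, from left to right, this step is a 1,3-dipolar cycloaddition of a nitrone to an alkyne.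

The forecaster reasoned that the methoxy group would enrich the alkyne in electrons. The forecaster judged that the electronic pairing would put C2 on C3 and O4 on C9. It concluded that the drawn orientation would be electronically mismatched. It also expected a cost from joining the methyl-bearing C2 to the methoxy-bearing C9. Both points should push the barrier up. The forecaster reasoned that two new sigma bonds would outweigh the lost triple bond and nitrone double bond. It expected the product to lie below the separated reactants, and it expected the enol ether and the fused ring to trim that gain.

To answer, the level is ωB97M-V/def2-TZVP//B3LYP-D3(BJ)/def2-SVP in the gas phase, the energies are given in electronic energy and a barrier is counted from the separated molecules, unless something else is named. This step has a barrier of 13.7 kcal/mol at ωB97M-V/def2-TZVP//B3LYP-D3(BJ)/def2-SVP in the gas phase, in electronic energy, above the separated molecules. On the height of the saddle point, the blind forecast of 23.0 kcal/mol for the barrier in electronic energy above the separated molecules at ωB97M-V/def2-TZVP//B3LYP-D3(BJ)/def2-SVP in the gas phase came out 9.3 kcal/mol too high.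

The kinds of energy now follow one another. Zero-point energy gives a barrier of 14.9 kcal/mol at ωB97M-V/def2-TZVP//B3LYP-D3(BJ)/def2-SVP in the gas phase, in electronic energy with zero-point energy, above the separated molecules. Next comes enthalpy, with a barrier of 14.2 kcal/mol at ωB97M-V/def2-TZVP//B3LYP-D3(BJ)/def2-SVP in the gas phase, in enthalpy, above the separated molecules. Free energy then gives a barrier of 28.9 kcal/mol at ωB97M-V/def2-TZVP//B3LYP-D3(BJ)/def2-SVP in the gas phase, in free energy (harmonic, 1 atm), above the separated molecules.

The treatment of low modes after Grimme gives each vibration an entropy between that of a harmonic oscillator and that of a free rotor, closer to the rotor the softer the vibration, while zero-point energy and enthalpy stay harmonic. Applied here, it yields a barrier of 28.9 kcal/mol at ωB97M-V/def2-TZVP//B3LYP-D3(BJ)/def2-SVP in the gas phase, in free energy (low modes after Grimme, 1 atm), above the separated molecules. Changing the standard state gives a barrier of 27.0 kcal/mol at ωB97M-V/def2-TZVP//B3LYP-D3(BJ)/def2-SVP in the gas phase, in free energy (harmonic, 1 M), above the separated molecules. Its counterpart with the Grimme treatment is a barrier of 27.0 kcal/mol at ωB97M-V/def2-TZVP//B3LYP-D3(BJ)/def2-SVP in the gas phase, in free energy (low modes after Grimme, 1 M), above the separated molecules.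

The step also shows a barrier of 21.7 kcal/mol at ωB97M-V/def2-TZVP//B3LYP-D3(BJ)/def2-SVP in the gas phase, in electronic energy, above the complex of the two partners. The same zero gives a barrier of 25.5 kcal/mol at ωB97M-V/def2-TZVP//B3LYP-D3(BJ)/def2-SVP in the gas phase, in free energy (harmonic, 1 M), above the complex of the two partners. Counted from the complex of the two partners the barrier in electronic energy at B3LYP-D3(BJ)/def2-SVP in the gas phase is 10.2 kcal/mol higher than counted from the separated molecules. One caution: in a basis of this size each partner borrows the other's basis functions once the two are close, which lowers the complex and the transition state by a few kcal/mol against the separated molecules (basis-set superposition).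

What remains is where the step leads. The geometry level gives a reaction energy of -38.4 kcal/mol at B3LYP-D3(BJ)/def2-SVP in the gas phase, in electronic energy, between the minima at the two ends of the path. The path shows a reaction energy of -43.2 kcal/mol at ωB97M-V/def2-TZVP//B3LYP-D3(BJ)/def2-SVP in the gas phase, in electronic energy, between the minima at the two ends of the path. The calculation also gives a reaction energy of -51.8 kcal/mol at ωB97M-V/def2-TZVP//B3LYP-D3(BJ)/def2-SVP in the gas phase, in electronic energy, between the separate, relaxed molecules of the two sides. The blind forecast of -40.0 kcal/mol for the reaction energy in electronic energy between the separate, relaxed molecules of the two sides at ωB97M-V/def2-TZVP//B3LYP-D3(BJ)/def2-SVP in the gas phase came out 11.8 kcal/mol too high.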